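In `CC(=O)N(C)C[CH2:6][N+:2]#[C-:4]>>CC(=O)N(C)C[CH2:6][C:4]#[N:2]`, which bonds have to be made and broken, and what stands at the atoms that react?

The bond C6-C4 has to form and the bond C6-N2 has to break. The step drawn here, read from left to right, is a rearrangement of an isocyanide to a nitrile. Start on the left, with `[C-:4]#[N+:2][CH2:6]CN(C)C(C)=O`. Read from the acetyl end, the molecule opens with a methyl carbon joined to a carbonyl carbon, and that carbonyl carbon bears a doubly bonded oxygen. The carbonyl carbon is also joined to an amide nitrogen. This nitrogen carries two further substituents: a methyl group and a chain of two methylene carbons. The methylene next to the nitrogen has no label; the other methylene is C6. C6 bears two hydrogens, the unlabelled methylene and N2. N2 stands between C6 and C4, and a triple bond joins N2 to C4. C4 is the end of the molecule and bears no further atom. The drawing places a formal positive charge on N2 and a formal negative charge on C4, and the molecule carries no other formal charge.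

The acetyl group, the amide nitrogen with its methyl group and the unlabelled methylene are drawn alike on both sides of the arrow. No atom enters or leaves, and the two sides have the same formula. The triple bond between the two atoms of the isocyanide group is also drawn on both sides. In `CC(=O)N(C)C[CH2:6][C:4]#[N:2]` the new bond is C6-C4: C6 bears C4 in place of N2, C4 stands between C6 and N2, N2 is now the end of the chain, and both of these atoms are formally neutral.

Both barriers count from the reactant at its lowest located minimum, at B3LYP-D3(BJ)/def2-SVP, with geometries and harmonic frequencies of that level, as an ideal gas at 298.15 K and 1 atm; in this class one molecule passes through the saddle point. A Gibbs free energy of activation adds to the electronic barrier the changes in zero-point energy, thermal enthalpy and, times minus the temperature, entropy. A correction of -1.7 kcal/mol leads from 43.2 kcal/mol in electronic energy to 41.5 kcal/mol in free energy. In the 192 reactions counted for this class the median correction is -1.5 kcal/mol, four in five from -1.9 kcal/mol to -1.3 kcal/mol; here it lies inside that range. What to try on a further reaction of the class: take off 1.5 kcal/mol, allow a margin of 0.4 kcal/mol; at least four cases in five stayed inside that. Here: 43.2 kcal/mol less 1.5 kcal/mol leaves 41.7 kcal/mol, against 41.5 kcal/mol computed: 0.2 kcal/mol apart, inside the margin.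

How often such an estimate holds was counted on some computed cases of the class; for further cases it may hold less often.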